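The question is what changes when a methoxycarbonyloxy group is replaced by a pentafluorophenyl group in the addition of dichlorocarbene across a terminal triple bond. The answer starts from the structures. The methoxycarbonyloxy member is drawn as `[Cl:8][C:6][Cl:1].COC(=O)OC(C)(C)[C:7]#[CH:9]>>COC(=O)OC(C)(C)[C:7]1=[CH:9][C:6]1([Cl:8])[Cl:1]`, and the pentafluorophenyl member as `[Cl:8][C:6][Cl:1].CC(C)(c1c(F)c(F)c(F)c(F)c1F)[C:7]#[CH:9]>>CC(C)(c1c(F)c(F)c(F)c(F)c1F)[C:7]1=[CH:9][C:6]1([Cl:8])[Cl:1]`. The carbene carbon C6 bears two chlorines. C9 is the alkyne end with its hydrogen. C7 is the inner alkyne carbon, and it bears a quaternary carbon with two methyl groups. The varied group sits on that quaternary carbon, one carbon away from C7, and it stands on neither atom of the triple bond. An oxygen is attached there in one member and a ring carbon in the other. C6-C9 forms and C6-C7 forms. Each product carries a three-membered ring.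

The forecaster reasoned that the electrophilic carbene should respond to how electron-rich the triple bond is. It reasoned that the oxygen of the methoxycarbonyloxy group would draw density away from C7 through the sigma framework. The forecaster thought that this group could rotate away from the incoming carbene. The forecaster judged the pentafluorophenyl ring to be at least as withdrawing. It pictured that broad flat ring in the carbene's way near the reacting terminus. The spacer carbon should damp both effects. The forecaster expected the methoxycarbonyloxy member to have the lower barrier.

Unless something else is named, an energy here is an electronic energy at ωB97M-V/def2-TZVP on geometries from B3LYP-D3(BJ)/def2-SVP in the gas phase and a barrier is counted from the separated molecules. The blind forecast that the methoxycarbonyloxy member would have the lower barrier does not hold: the barrier in electronic energy above the separated molecules at ωB97M-V/def2-TZVP//B3LYP-D3(BJ)/def2-SVP in the gas phase for the pentafluorophenyl member, 0.8 kcal/mol, is lower than that for the methoxycarbonyloxy member, 3.0 kcal/mol. On the size of the gap, the blind forecast of 1.3 kcal/mol for the gap by which the methoxycarbonyloxy member would lie below the other, both barriers taken in electronic energy above the separated molecules at ωB97M-V/def2-TZVP//B3LYP-D3(BJ)/def2-SVP in the gas phase, came out 3.5 kcal/mol too large. In the calculation, the barrier in electronic energy above the separated molecules at ωB97M-V/def2-TZVP//B3LYP-D3(BJ)/def2-SVP in the gas phase of the pentafluorophenyl member lies 2.2 kcal/mol below that of the methoxycarbonyloxy member.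

Now the transition states. The varied group stands one carbon from C7. The next bond to ask about is C6-C7, with C6-C9 beside it. In the optimised structures, C6-C7 at the transition state of the methoxycarbonyloxy member, 2.18 Å, is shorter than C6-C9, 2.61 Å. For the other member, C6-C7 at the transition state of the pentafluorophenyl member, 2.16 Å, is shorter than C6-C9, 2.61 Å.

How far have the bonds come? By bond order is meant the Wiberg bond order in the IAO basis, at B3LYP-D3(BJ)/def2-SVP. The two members are about the same in the C6-C9 distance, the C6-C7 distance, the share of its change in bond order that C6-C9 has made and the share of its change in bond order that C6-C7 has made, all at the transition state. The transition state is early in both members.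

Where the step ends, the reaction energy in electronic energy between the separate, relaxed molecules of the two sides at ωB97M-V/def2-TZVP//B3LYP-D3(BJ)/def2-SVP in the gas phase for the methoxycarbonyloxy member, -69.2 kcal/mol, and that for the pentafluorophenyl member, -69.3 kcal/mol, are about the same. For comparison, the barrier in electronic energy above the separated molecules at B3LYP-D3(BJ)/def2-SVP in the gas phase for the methoxycarbonyloxy member, -1.9 kcal/mol, is higher than that for the pentafluorophenyl member, -4.7 kcal/mol.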